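Start with what is attached to the reacting atoms. Ammonia borane, `[BH3-][NH3+]`, has a boron carrying three hydrogens joined to a nitrogen carrying three hydrogens, and it is drawn with a formal minus on boron and a formal plus on nitrogen. The second reactant, `O=C1CCCC1`, is a ketone: a five-membered ring in which one carbon carries a doubly bonded oxygen, and the two ring carbons next to that carbon are plain methylene groups. The ring has no substituent. The whole change as drawn is `[BH3-:2][NH3+:1].C1CC[C:4](=[O:9])C1>>[BH2:2][NH2:1].C1CC[CH:4]([OH:9])C1`.

Now count the hydrogens on each side. On the left B2 has three and on the right two, and N1 goes from three to two as well. C4 and O9 carry none on the left and one each on the right. H2 starts on boron and ends on carbon, and H1 starts on nitrogen and ends on oxygen. The carbon-oxygen link of the ketone is double on the left and single in the alcohol, `OC1CCCC1`. The boron compound comes out as `BN`, with two hydrogens on each of its heavy atoms and no formal charges, and boron and nitrogen are still joined to each other as drawn. The five-membered ring itself is untouched. So this one step takes two hydrogens off the boron compound and hands them to the two ends of the carbon-oxygen double bond, one to each end.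

How high is the barrier for this step?

Energies are electronic, at B3LYP-D3(BJ)/def2-SVP; the barrier is counted from the complex of the two partners; each number in a solvent rests on single points at the gas-phase geometries and is set against the gas phase; 0.5 kcal/mol or less counts as about the same. The calculation gives this step a barrier of 16.4 kcal/mol in the gas phase. The conductor-like model raises the barrier by 4.2 kcal/mol in acetonitrile and raises it by 2.3 kcal/mol in toluene. SMD raises the barrier by 5.9 kcal/mol in acetonitrile and raises it by 2.9 kcal/mol in toluene. Between the conductor-like model and SMD the barrier differs most for acetonitrile: by 1.7 kcal/mol, SMD's being the higher. By charge is meant the IAO charge. In the labels, N1 is the nitrogen and B2 the boron of ammonia borane, H1 is a hydrogen on N1 and H2 a hydrogen on B2, C4 is the ketone carbon of the ring and O9 its oxygen; H1-N1 and B2-H2 break, H1-O9 and H2-C4 form, and C4-O9 drops to a single bond. At the transition state the named atoms bear about as much charge, signs aside, as at the reactant end of the path. Take 100 steps computed alike whose named atoms bear about as much charge, signs aside, at the transition state: acetonitrile in the conductor-like model lowers the barrier in 51 of them, leaves it about the same in 33 and raises it in 16; this step is among the 16 with the higher barrier; in SMD acetonitrile raises this step's barrier.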